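We begin at the reactant end of the path, with `Brc1ccc([S@+:2]([CH2-:4])[CH2:5][CH3:3])cc1` on the board and every bond as drawn. S2 has a formal positive charge and carries three carbon groups: the benzene ring with the bromine para to sulfur, the methylene carbon C4 with a formal negative charge, and an ethyl group joined through C5. The end carbon of that ethyl group is C3, and H3 is one of its hydrogens. Counting along the chain from C4, we pass S2, C5 and C3 and reach H3, five atoms in all.

Now the whole step as drawn: `Brc1ccc([S@+:2]([CH2-:4])[CH2:5][CH3:3])cc1>>Brc1ccc([S:2][CH3:4])cc1.[CH2:5]=[CH2:3]`. On the right, C4 holds the former H3 in a methyl group on sulfur, and C5 and C3 have left as an alkene. Reading across the arrow, H3-C4 forms, H3-C3 breaks, C5-S2 breaks, and C3-C5 rises to a double bond. The formal charges on S2 and C4 are gone from the right-hand side. As drawn, from left to right, this step is an alpha',beta elimination of a free sulfonium ylide over five centres, the ylide carbon taking the beta hydrogen, giving an alkene and a sulfide.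

To follow these bonds along the path we need two conventions. Unless something else is named, an energy here is an electronic energy at B3LYP-D3(BJ)/def2-SVP in the gas phase and a barrier is counted from the minimum at the reactant end of the path. Charges are IAO charges and bond orders are Wiberg bond orders in the IAO basis. We put our finger on H3, which has to pass from C3 to C4, and on S2, which has to let go of C5. 50% into the stretch of the path in which the bonds change, the electronic energy at B3LYP-D3(BJ)/def2-SVP in the gas phase stands at 11.1 kcal/mol above the minimum at the reactant end of the path; H3-C4 is 1.91 Å long (bond order 0.16), H3-C3 is 1.16 Å long (0.80), C5-S2 is 2.22 Å long (0.52).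

Where does the transition state lie? 59% of the stretch of the path in which the bonds change lies before the transition state. How high is that saddle point? The climb comes out as a barrier of 12.0 kcal/mol in electronic energy above the minimum at the reactant end of the path at B3LYP-D3(BJ)/def2-SVP in the gas phase. Beside it stands a barrier of 20.5 kcal/mol in electronic energy above the minimum at the reactant end of the path at ωB97M-V/def2-TZVP//B3LYP-D3(BJ)/def2-SVP in the gas phase. How far have the bond changes come there? Judged by how far the bond changes have come at the transition state, 34% on average (under 40% early, over 60% late), the transition state is early; the per cent of the stretch says where it lies on the way, which is another measure.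

Do H3-C3 and H3-C4 change together or one after the other? Along the path H3-C3 and H3-C4 change together. Which has come further at the saddle point, C5-S2 or H3-C4? At the transition state, H3-C4 is less advanced than C5-S2. Along the path the bonds change in one stage.

Then we look again at H3-C4, H3-C3 and C5-S2. 96% into the stretch of the path in which the bonds change, the electronic energy at B3LYP-D3(BJ)/def2-SVP in the gas phase stands at 21.9 kcal/mol below the minimum at the reactant end of the path; H3-C4 is 1.10 Å long (bond order 0.91), H3-C3 is 2.08 Å long (0.04), C5-S2 is 2.62 Å long (0.09). From the point at 96% of that stretch the energy has 12.4 kcal/mol yet to fall to the minimum at the product end of the path. The calculation gives a -34.3 kcal/mol reaction energy in electronic energy between the minima at the two ends of the path at B3LYP-D3(BJ)/def2-SVP in the gas phase.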